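The bonds to make and break carry their atom labels in the reaction as drawn: `COC(=O)c1ccc([S@@:2](=[O:7])[C@@H:5](C)[CH3:3])cc1>>COC(=O)c1ccc([S:2][OH:7])cc1.C[CH:5]=[CH2:3]`. The step drawn here, read from left to right, is a sulfoxide syn elimination. H3-O7 is the one bond that forms, and H3-C3 and C5-S2 are the two that break.

The left side holds a single molecule, and no second reagent, acid or base is drawn beside it. Its sulfur, S2, carries three groups: O7, drawn double-bonded to it; a benzene ring; and an isopropyl group, attached through C5. The benzene ring bears a methyl ester para to S2, and that ester stays as it is on both sides of the arrow. C5 is the central carbon of the isopropyl group. It bears one hydrogen and two methyl groups. One of those methyl groups contains C3, and H3 is one of the three hydrogens on C3. The other methyl group has no label and stays on C5 throughout. Walking along the drawn bonds from H3, one passes C3, C5 and S2 and arrives at O7. The hydrogen therefore moves within this one molecule, from carbon to oxygen. Apart from S2, the neighbours of C3 and C5 are carbon and hydrogen atoms alone. No formal charge is drawn on any atom.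

The right side holds two molecules. One is the aryl sulfenic acid. In it, S2 keeps the benzene ring with its ester and stays joined to O7, and the former H3 now sits on O7. The sulfur-oxygen bond is drawn double on the left and single on the right. The sulfur has three neighbours and a drawn configuration on the left, and two neighbours and no drawn configuration on the right. The other molecule is propene, made from the former isopropyl group. C3-C5 rises to a double bond. C3 is the methylene end of that alkene, and C5 carries one hydrogen and the unlabelled methyl group.

How far a bond has come means the share that it has made of its change in Wiberg bond order between the path's two ends; energies are electronic, at B3LYP-D3(BJ)/def2-SVP, in the gas phase, counted from the minimum at the reactant end of the path. The barrier comes to 21.6 kcal/mol, the reaction energy to +3.0 kcal/mol. The saddle point in numbers: H3-O7 1.31 Å (bond order 0.38), H3-C3 1.31 Å (bond order 0.50) and C5-S2 2.50 Å (bond order 0.34). 52%: so far, on the mean, the three forming and breaking bonds have come at the saddle point; over 70 steps of the class, computed alike, the median is 50%, and the middle eight tenths run from 49% to 52%: this step lies at the upper edge of that span, within a point of its end. These steps split at their median reaction energy, +1.4 kcal/mol: the half with the lower reaction energies has its saddle points at a median of 50%, the other half at 51%: within a point of each other: in this class the two halves do not part; this step is of the half with the higher reaction energies. Three classes, computed alike and ordered by their median reaction energies, each with that median and, behind it, the median of how far the bonds have come at its saddle points: a Diels-Alder reaction, 3,936 steps: -35.1 kcal/mol, 35%; an electrocyclic ring opening of a cyclobutene, 210 steps: -9.5 kcal/mol, 45%; this step's class, 70 steps: +1.4 kcal/mol, 50%. A next step of this step's class has 2 points to allow for around the class's median: eight of ten or more of its steps keep within that. The def2-SVP basis is too small for the bonds of oxidised sulfur. With the geometries unchanged, a better level, ωB97M-V/def2-TZVP, gives this step a barrier of 34.1 kcal/mol and a reaction energy of +11.9 kcal/mol. At ωB97M-V/def2-TZVP the median reaction energy for this step's class would be about +10 kcal/mol in place of +1.4 kcal/mol.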